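Exam question: for the step `CC[S@:4](=O)CC(=O)OC.C[C:6](=[O:1])[O:7][OH:2]>>CC[S@:4](=O)(CC(=O)OC)=[O:2].C[C:6]([OH:1])=[O:7]`, how high is the barrier, and how far does that number differ from one level of theory to the next?

S4-O2 and H2-O1 have to form, and O2-H2 and O2-O7 have to break. As drawn, from left to right, this step is an oxidation of a sulfoxide to a sulfone by a peracid. On the left, S4 carries an ethyl group, one oxygen and a methylene group that leads to the methyl ester. In the product `CC[S:4](=O)(=[O:2])CC(=O)OC`, S4 carries the same two carbon groups and two oxygens, and the new oxygen is O2. In the peracid `C[C:6](=[O:1])[O:7][OH:2]`, O2 stands between O7 and H2, while C6 carries the methyl group, O7 and the doubly bonded O1. O2 therefore parts from both of its partners. In the second product `C[C:6](=[O:7])[OH:1]`, the former H2 stands on O1, C6-O1 drops to a single bond and O7-C6 rises to a double bond. The oxygen drawn double on the left carries the hydrogen on the right.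

The saddle point of this step and the minima on both sides were optimised at B3LYP-D3(BJ)/def2-SVP. The other two levels, B3LYP/def2-SVP and PBE0-D3(BJ)/def2-TZVP, are single points on those geometries. Two questions are open. What does going from the geometry's own level to each of the other two do to the barrier? And what barrier stands at each level?

For the energies that come now, barriers are counted from the separated molecules; unless something else is named they are given in electronic energy, in the gas phase, at B3LYP-D3(BJ)/def2-SVP. Start with the level that keeps the basis set of the geometry's own level. Set against B3LYP-D3(BJ)/def2-SVP, B3LYP/def2-SVP//B3LYP-D3(BJ)/def2-SVP raises the barrier, counted from the separated molecules, by 4.6 kcal/mol, both in electronic energy in the gas phase. The level with the other basis set is next. Set against B3LYP-D3(BJ)/def2-SVP, PBE0-D3(BJ)/def2-TZVP//B3LYP-D3(BJ)/def2-SVP raises the barrier, counted from the separated molecules, by 4.0 kcal/mol, both in electronic energy in the gas phase.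

Now the barriers themselves. Keeping the structures of the saddle point and of the minima on both sides as B3LYP-D3(BJ)/def2-SVP gave them, the barrier in electronic energy above the separated molecules in the gas phase is 6.7 kcal/mol at B3LYP-D3(BJ)/def2-SVP, 11.3 kcal/mol at B3LYP/def2-SVP and 10.7 kcal/mol at PBE0-D3(BJ)/def2-TZVP.

What lies between the two sides of the drawn equation? The calculation arrives at a reaction energy in electronic energy between the separate, relaxed molecules of the two sides at B3LYP-D3(BJ)/def2-SVP in the gas phase that comes to -53.3 kcal/mol. Next in the order of levels comes a reaction energy in electronic energy between the separate, relaxed molecules of the two sides at B3LYP/def2-SVP//B3LYP-D3(BJ)/def2-SVP in the gas phase that comes to -52.1 kcal/mol. Last comes a reaction energy in electronic energy between the separate, relaxed molecules of the two sides at PBE0-D3(BJ)/def2-TZVP//B3LYP-D3(BJ)/def2-SVP in the gas phase that comes to -72.1 kcal/mol.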